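The question is which bonds are made and broken in `FC(F)(F)O/[CH:4]=[CH:3]/[CH2:9][N:8]=[N+:1]=[N-:2]>>FC(F)(F)O[C@@H:4]([N:2]=[N+:1]=[N-:8])[CH:3]=[CH2:9]`, and what stands at the reacting atoms on each side.

N2-C4 has to be made and N8-C9 has to be broken. As drawn, from left to right, this step is a [3,3]-sigmatropic shift of an allylic azide (Winstein rearrangement).

The reactant `[N-:2]=[N+:1]=[N:8][CH2:9]/[CH:3]=[CH:4]/OC(F)(F)F` is an open chain of three carbons. C4 carries one hydrogen and the oxygen of a trifluoromethoxy group, and a double bond joins it to C3, which carries one hydrogen. The oxygen and C9 stand trans across that double bond as drawn. C9 is a methylene carbon bonded to C3 and to N8, the inner nitrogen of the azide group, whose chain runs N8, N1, N2, with the formal plus charge on N1 and the formal minus charge on the terminal N2.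

The product `[CH2:9]=[CH:3][C@H:4]([N:2]=[N+:1]=[N-:8])OC(F)(F)F` has its azide group on C4, attached through N2. C4 now bears one hydrogen, the trifluoromethoxy oxygen, N2 and C3, four different groups, and it is a stereocentre with the configuration as drawn. C3-C4 drops to a single bond, and C9-C3 rises to a double bond, with C9 as a terminal methylene end. The azide chain runs N2, N1, N8, and the formal minus charge stands on the terminal N8.

One set of geometries, optimised at B3LYP-D3(BJ)/def2-SVP, serves both levels; the energies are electronic, in the gas phase; each reaction energy is taken between the reactant and the product, each at its lowest located minimum. For this step the calculation gives a reaction energy of -0.8 kcal/mol at B3LYP-D3(BJ)/def2-SVP and of -1.8 kcal/mol at ωB97M-V/def2-TZVP; that is a shift of -1.0 kcal/mol. In this class, with 108 steps counted, the median shift is -1.6 kcal/mol, with eight of ten between -2.5 kcal/mol and -0.5 kcal/mol; this step is among those counted and lies inside that span. For a further step of this class, the class's rule gives its reaction energy at ωB97M-V/def2-TZVP as the one at B3LYP-D3(BJ)/def2-SVP less 1.6 kcal/mol, usually to within 1.1 kcal/mol, that span's farthest reach from its median; the margin tells how well the one level can stand in for the other in this class, not how accurate either is. On this step: -0.8 kcal/mol less 1.6 kcal/mol gives -2.4 kcal/mol; the calculation at ωB97M-V/def2-TZVP has -1.8 kcal/mol, a gap of 0.6 kcal/mol, inside the margin.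

How often such an estimate holds was counted on some computed cases of the class; for further cases it may hold less often.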